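`O=[C:6]1[CH:5]=[C:4](Cl)[C@H:7]1C1OCCO1`

Notes to self on this step. The drawn ring is a four-membered ring with a ketone in it. C6 is the carbonyl carbon, bonded to C5 and C7. C4 carries the chlorine and is double-bonded to C5. C7 is the saturated ring carbon, with one hydrogen and a dioxolanyl group on it.

The step as drawn: `O=[C:6]1[CH:5]=[C:4](Cl)[C@H:7]1C1OCCO1>>O=[C:6]=[CH:5]/[C:4](Cl)=[CH:7]/C1OCCO1`.

As drawn, from left to right, this step is an electrocyclic ring opening of a cyclobutenone to a vinylketene.

Reading the two sides against each other: C6-C7 breaks. C6-C5 rises to a double bond, C4-C7 rises to a double bond, and C5-C4 drops to a single bond. The chlorine stays on C4 and the dioxolanyl group stays on C7.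

Barrier first. The forecaster reasoned that the four-membered ring would pay back energy as it opened. It inferred from the product geometry that the dioxolanyl group rotated outward. It judged outward rotation to be the easier path for an alkyl-like group. The chlorine on C4 should neither raise nor lower the barrier much.

Then the reaction energy. The forecaster reasoned that release of the ring and the new conjugated vinylketene would largely make up for the lost carbon-carbon bond. The ketene carbonyl, in fact the shorter and stiffer C=O bond, was mistakenly thought to be weaker than the ketone of the ring, so on that premise the opening should be mildly uphill.

The convention for all that comes: energies are given in electronic energy at ωB97M-V/def2-TZVP//B3LYP-D3(BJ)/def2-SVP in the gas phase, unless something else is named, and a barrier is counted from the reactant at its lowest located minimum.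

For the saddle point of this opening, the calculation gives a barrier of 27.2 kcal/mol in electronic energy above the reactant at its lowest located minimum at ωB97M-V/def2-TZVP//B3LYP-D3(BJ)/def2-SVP in the gas phase.

On that barrier, the blind forecast of 28.0 kcal/mol for the barrier in electronic energy above the reactant at its lowest located minimum at ωB97M-V/def2-TZVP//B3LYP-D3(BJ)/def2-SVP in the gas phase lies 0.8 kcal/mol over the calculated value and counts as a hit.

The same saddle point has several barriers, one for each kind of energy, and I go up the ladder from the bare electronic value.

Next in line stands a barrier of 25.2 kcal/mol in electronic energy with zero-point energy above the reactant at its lowest located minimum at ωB97M-V/def2-TZVP//B3LYP-D3(BJ)/def2-SVP in the gas phase.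

After that comes a barrier of 25.3 kcal/mol in enthalpy above the reactant at its lowest located minimum at ωB97M-V/def2-TZVP//B3LYP-D3(BJ)/def2-SVP in the gas phase.

The following rung holds a barrier of 24.9 kcal/mol in free energy (harmonic, 1 atm) above the reactant at its lowest located minimum at ωB97M-V/def2-TZVP//B3LYP-D3(BJ)/def2-SVP in the gas phase.

The Grimme treatment of the low modes gives a barrier of 25.1 kcal/mol in free energy (low modes after Grimme, 1 atm) above the reactant at its lowest located minimum at ωB97M-V/def2-TZVP//B3LYP-D3(BJ)/def2-SVP in the gas phase.

A standard state is the reference concentration at which every species is counted in a free energy, and for dissolved species that means a fixed molarity.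

Moving the harmonic value to that reference gives a barrier of 24.9 kcal/mol in free energy (harmonic, 1 M) above the reactant at its lowest located minimum at ωB97M-V/def2-TZVP//B3LYP-D3(BJ)/def2-SVP in the gas phase.

The Grimme value moved the same way gives a barrier of 25.1 kcal/mol in free energy (low modes after Grimme, 1 M) above the reactant at its lowest located minimum at ωB97M-V/def2-TZVP//B3LYP-D3(BJ)/def2-SVP in the gas phase.

Now where the step leads.

The opening carries a 2.4 kcal/mol reaction energy in electronic energy between the minima at the two ends of the path at ωB97M-V/def2-TZVP//B3LYP-D3(BJ)/def2-SVP in the gas phase.

The path also shows a 1.7 kcal/mol reaction energy in electronic energy between the minima at the two ends of the path at B3LYP-D3(BJ)/def2-SVP in the gas phase.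

The two sides show a 0.7 kcal/mol reaction energy in electronic energy between the separate, relaxed molecules of the two sides at ωB97M-V/def2-TZVP//B3LYP-D3(BJ)/def2-SVP in the gas phase.

The blind forecast of 5.0 kcal/mol for the reaction energy in electronic energy between the separate, relaxed molecules of the two sides at ωB97M-V/def2-TZVP//B3LYP-D3(BJ)/def2-SVP in the gas phase lies 4.3 kcal/mol over the calculated value.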